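One group changes. The 4-bromophenyl member is `Brc1ccc([C@@H:3]2[CH:1]=[CH:6][S:5]2)cc1`, and the methoxy member is `CO[C@@H:3]1[CH:1]=[CH:6][S:5]1`. Each reactant is a four-membered ring that holds one sulfur atom and one carbon-carbon double bond. The varied group stands on the saturated ring carbon, C3. Now I read the reaction off the drawing: `Brc1ccc([C@@H:3]2[CH:1]=[CH:6][S:5]2)cc1>>Brc1ccc(/[CH:3]=[CH:1]/[CH:6]=[S:5])cc1`. S5-C3 breaks. C1-C3 rises to a double bond. S5-C6 rises to a double bond. C6-C1 drops to a single bond. The ring is gone and an open chain remains. That settles the position. The group sits directly on C3, an atom that gives up its bond to sulfur. It stands on a reacting atom, not further off. The methoxy member attaches through oxygen, the 4-bromophenyl member through a ring carbon. I hold on to that and leave it open for now. Three questions come next. How high is the barrier in each member? What happens at S5-C3, the bond on the changed carbon, at the transition state? Where does each step end?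

Barriers now. Energies are given in electronic energy at ωB97M-V/def2-TZVP//B3LYP-D3(BJ)/def2-SVP in the gas phase, unless something else is named, and a barrier is counted from the reactant at its lowest located minimum. With that settled, I go to the two members. In the calculation, going from the 4-bromophenyl member to the methoxy member lowers the barrier in electronic energy above the reactant at its lowest located minimum at ωB97M-V/def2-TZVP//B3LYP-D3(BJ)/def2-SVP in the gas phase by 8.8 kcal/mol, from 22.3 kcal/mol to 13.5 kcal/mol.

Now the transition states, one member beside the other. The changed group stands on C3, and I take the breaking bond S5-C3. I need a measure for the bonds. The bond orders are of Wiberg's kind, in the IAO basis, at B3LYP-D3(BJ)/def2-SVP. How long is S5-C3 at the transition state in each member, and what share of its change has it made? The two members are about the same in the S5-C3 distance and the share of its change in bond order that S5-C3 has made, all at the transition state. I note that and move on. Where does the saddle point stand along the path? The transition state is central in both members.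

Now the end of the step. The products are `S=C/C=C/c1ccc(Br)cc1` and `CO/C=C/C=S`, each an open chain that ends in a carbon-sulfur double bond. Where does each member finish? The reaction energy in electronic energy between the separate, relaxed molecules of the two sides at ωB97M-V/def2-TZVP//B3LYP-D3(BJ)/def2-SVP in the gas phase for the 4-bromophenyl member, -6.7 kcal/mol, is higher than that for the methoxy member, -10.6 kcal/mol.

I go back to the two barriers for a final look. The barrier in electronic energy above the reactant at its lowest located minimum at B3LYP-D3(BJ)/def2-SVP in the gas phase for the methoxy member, 8.4 kcal/mol, is lower than that for the 4-bromophenyl member, 14.5 kcal/mol.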